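A: The forecaster thought at once of a hydrogen hopping between neighbours. The starting ring is `CNc1n[nH:7][cH:6][cH:1]1`, and H6 sits on C6, right beside N7, which already carries a hydrogen of its own.

B: What has to change, as drawn?

A: C6-H6 breaks and N7-H6 forms. Nothing else changes its partners. The product is `CNC1=N[NH2+:7][C-:6]=[CH:1]1`, with a formal positive charge on N7 and a formal negative charge on C6.

B: C6 and N7 are bonded to each other, so H6 and these two atoms make a ring of three at the saddle point. How did the forecaster reason from there?

A: The forecaster pictured H6 bridging the edge of the ring bond. It reasoned that the two ring atoms stand too close for a straight transfer, so the hydrogen would have to pass at sharply bent angles, and that this should be costly. The forecaster argued that the carbon should give up a proton unwillingly. It thought the lone pair on the accepting nitrogen would be engaged in the ring and would offer scant help.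

B: And the methylamino group on the other side of the ring?

A: The forecaster judged that it might steady positive character on the ring nitrogens somewhat, but that it would do nothing useful for the carbanion.

B: What did that mean for the product end?

A: The forecaster expected the charge-separated product to lie high above the starting ring. From that, and from the cramped bridge, it expected a very high barrier. The forecaster inferred that the transition state would come late, with the product's character largely developed. For the lengths, it expected the breaking bond to carbon to be clearly stretched, while the new bond to nitrogen should still be somewhat long.

B: Then geometry before energy. Where does H6 start, and where does it end?

A: The calculation gives C6-H6 at 1.09 Å at the reactant end of the path. At the other end it gives N7-H6 at 1.03 Å at the product end of the path.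

B: And between?

A: The saddle point of the calculation shows N7-H6 at 1.21 Å and C6-H6 at 1.40 Å at the transition state. As for the course of the path, along the path the bonds change in one stage.

B: Lengths are one measure. What do the bond orders say?

A: A word on definitions: charges are IAO charges and bond orders are Wiberg bond orders in the IAO basis, at B3LYP-D3(BJ)/def2-SVP. With that, the calculation gives N7-H6 with a bond order of 0.48 at the transition state and C6-H6 with a bond order of 0.37.

B: How far along is that?

A: By the calculation, N7-H6 has made 55% of its change in bond order, and C6-H6 has made 61% of its change in bond order. On average the two forming and breaking bonds stand at 58% of their change in bond order.

B: The ring bonds next to the bridge?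

A: The calculation finds N7-C6 with a bond order of 1.02 and C6-C1 with a bond order of 1.61.

B: The forecaster spoke of a proton and a carbanion. What do the charges show?

A: For the starting ring the calculation gives a charge of 0.15 e on H6 at the reactant end of the path and a charge of -0.08 e on C6. For the saddle point it gives a charge of 0.26 e on H6 at the transition state and a charge of -0.29 e on C6. For the nitrogen it gives a charge of -0.11 e on N7 at the reactant end of the path, then a charge of -0.11 e on N7 at the transition state.

B: Now the energies. On what footing?

A: The convention is this: the level is ωB97M-V/def2-TZVP//B3LYP-D3(BJ)/def2-SVP in the gas phase and the energies are given in electronic energy, unless something else is named; a barrier is counted from the minimum at the reactant end of the path. The calculation then finds that the same saddle point gives a barrier in electronic energy above the minimum at the reactant end of the path in the gas phase of 85.0 kcal/mol at B3LYP-D3(BJ)/def2-SVP, 83.6 kcal/mol at M06-2X/def2-TZVP and 82.5 kcal/mol at ωB97M-V/def2-TZVP.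

B: And the product?

A: The calculation gives a reaction energy of 61.7 kcal/mol in electronic energy between the minima at the two ends of the path at ωB97M-V/def2-TZVP//B3LYP-D3(BJ)/def2-SVP in the gas phase.

B: Then the guesses, one at a time. The height?

A: On the height, the blind forecast of 68.0 kcal/mol for the barrier in electronic energy above the minimum at the reactant end of the path at ωB97M-V/def2-TZVP//B3LYP-D3(BJ)/def2-SVP in the gas phase came out 14.5 kcal/mol too low.

B: The place of the saddle point on the path?

A: On that, the blind forecast that the transition state would be late does not hold: the transition state is central.

B: The forming bond?

A: For the bond to nitrogen, the blind forecast of 1.30 Å for N7-H6 at the transition state came out 0.09 Å too long, which counts as a hit.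

B: And the breaking one?

A: For the bond to carbon, the forecast of 1.40 Å for C6-H6 came out exactly right, which counts as a hit.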